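The ketene unit of `[O:9]=[C:5]=[CH:3][C:2](=[O:6])C1CCCC1` runs from C3 through C5 to O9, and the neighbouring carbonyl carbon C2 carries the oxygen O6 and the cyclopentyl ring. In `[CH:10]#[C:7]C` the methyl group sits on the alkyne carbon C7, and the other alkyne carbon, C10, carries a hydrogen. The reaction as drawn is `C1CCC([C:2]([CH:3]=[C:5]=[O:9])=[O:6])C1.C[C:7]#[CH:10]>>C[c:7]1[c:5](=[O:9])[cH:3][c:2](C2CCCC2)[o:6][cH:10]1`. As drawn, from left to right, this step is a [4+2] cycloaddition of an alpha-oxoketene with an alkyne to a 4H-pyran-4-one. Two bonds form, C5-C7 and O6-C10. As drawn, C2-C3 rises to a double bond, O6-C2 drops to a single bond, C3-C5 drops to a single bond and C7-C10 drops from a triple to a double bond. The product `Cc1coc(C2CCCC2)cc1=O` holds a six-membered ring.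

The forecaster reasoned that C5 would be the most electrophilic atom, lying between two cumulated double bonds next to the carbonyl group. It reasoned that the methyl group would make C7 the more nucleophilic end of the triple bond and the natural partner for C5, which is probably mistaken, since a methyl group usually makes the far carbon, here C10, the more nucleophilic one. The forecaster expected C5-C7 to change before O6-C10. The forecaster pictured O6 swinging in to capture C10 only once C5-C7 would be largely established. The path should therefore run in two stages under a single transition state. The transition state should lie at central progress, since C5-C7 would be advanced there while O6-C10 would still be open. The forecaster argued that the alkyne would bring no heteroatom to push electron density. The ketene would have to do the work of the barrier alone.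

Now the calculated path, from the reactant end onward. Barriers are counted from the complex of the two partners; unless something else is named they are given in electronic energy, in the gas phase, at B3LYP-D3(BJ)/def2-SVP. Bond orders are Wiberg bond orders in the IAO basis. Here the atoms to watch are O6, C10, C5 and C7: at 26% of the stretch of the path in which the bonds change the electronic energy at B3LYP-D3(BJ)/def2-SVP in the gas phase is 21.2 kcal/mol above the complex of the two partners, with O6-C10 at 2.23 Å (bond order 0.15), C5-C7 at 2.22 Å (0.24).

Where does the transition state lie? The transition state comes at 32% of the stretch of the path in which the bonds change. The blind forecast that the transition state would be central does not hold: judged by how far the bond changes have come at the transition state, 23% on average (under 40% early, over 60% late), the transition state is early; the per cent of the stretch says where it lies on the way, which is another measure.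

How high is the barrier? The calculation gives a 28.5 kcal/mol barrier in electronic energy above the complex of the two partners at ωB97M-V/def2-TZVP//B3LYP-D3(BJ)/def2-SVP in the gas phase, beside a 21.7 kcal/mol barrier in electronic energy above the complex of the two partners at B3LYP-D3(BJ)/def2-SVP in the gas phase. The blind forecast of 20.0 kcal/mol for the barrier in electronic energy above the complex of the two partners at B3LYP-D3(BJ)/def2-SVP in the gas phase lies 1.7 kcal/mol under the calculated value and counts as a hit.

Do O6-C10 and C5-C7 change together or one after the other? The blind forecast that C5-C7 would change before O6-C10 along the path has the numbers leaning in its favour: they put C5-C7 ahead in bond order, though not by enough on every measure for a firm call. The shape of the path comes next. The forecast that the path would run in two stages does not hold: along the path the bonds change in one stage.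

Look again at O6-C10 and C5-C7: at 97% of the stretch of the path in which the bonds change the electronic energy at B3LYP-D3(BJ)/def2-SVP in the gas phase is 36.0 kcal/mol below the complex of the two partners, with O6-C10 at 1.50 Å (bond order 0.98), C5-C7 at 1.51 Å (1.00). The point at 97% of that stretch is not the path's end: its energy stands 22.2 kcal/mol above the minimum at the product end of the path. The step has a reaction energy of -58.2 kcal/mol in electronic energy between the minima at the two ends of the path at B3LYP-D3(BJ)/def2-SVP in the gas phase.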